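In the reaction `COC(OC)[C-:3]([CH:4]=[CH2:2])[N+:1]#[C:8]C>>COC(OC)[C:3]1=[CH:4][CH2:2][C:8](C)=[N:1]1`, the reactant `[CH2:2]=[CH:4][C-:3]([N+:1]#[C:8]C)C(OC)OC` carries a dimethoxymethyl group and a vinyl group on C3, and a methyl group on C8. The carbon of the dimethoxymethyl group holds two methoxy groups and one hydrogen, and it is bonded directly to C3. C3 has three neighbours: that carbon, C4 of the vinyl group, and N1. C3 bears the negative formal charge and N1 the positive one. N1 has two neighbours, C3 through a single bond and C8 through a triple bond. C4 bears one hydrogen, and C2 is a methylene end with two hydrogens. C8, at the other end of the chain, bears the methyl group.

As drawn, from left to right, this step is a 1,5-electrocyclisation of a C-vinyl nitrile ylide.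

The atoms C2, C4, C3, N1 and C8 make up an open chain of five, and the step joins its two ends. C8-C2 is the new bond, the one bond that forms, and as drawn no bond breaks. C4-C2 drops to a single bond. C3-C4 rises to a double bond. C8-N1 goes from the triple bond of the reactant to the double bond of the product. C3-N1 stands as a single bond in both drawings.

The product `COC(OC)[C:3]1=[CH:4][CH2:2][C:8](C)=[N:1]1` is a neutral molecule, with both formal charges gone. It contains a five-membered ring made up of N1, C3, C4, C2 and C8, with one nitrogen and four carbons. The double bonds of this ring are C3-C4 and C8-N1. C2 stands between C4 and C8 as the methylene carbon of the ring, with its two hydrogens, and C4 keeps its one hydrogen. The dimethoxymethyl group stays on C3 and the methyl group stays on C8, both outside the ring. Reactant and product are isomers, and the two drawings differ in bonds and formal charges alone.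

A bond's progress is the share made of its change in Wiberg bond order from end to end of the path; the energies, electronic, in the gas phase, at B3LYP-D3(BJ)/def2-SVP, count from the minimum at the reactant end of the path. 12.3 kcal/mol is the barrier, -42.1 kcal/mol the reaction energy. The saddle point has C8-C2 at 2.44 Å (bond order 0.32). At the saddle point the forming bond has come 25% of its way; its class, 66 steps computed alike, has a median of 25%, with eight of ten from 24% to 25%: this step lies at the upper edge of that span, within a point of its end. These steps split at their median reaction energy, -42.9 kcal/mol: the more downhill half has its saddle points at a median of 24%, the other half at 25%: within a point of each other: in this class the two halves do not part; this step is of the less downhill half. Three classes, computed alike and ordered by their median reaction energies, each with that median and, behind it, the median of how far the bonds have come at its saddle points: this step's class, 66 steps: -42.9 kcal/mol, 25%; a 1,3-dipolar cycloaddition of a nitrile sulfide to a carbonyl group, 56 steps: -23.5 kcal/mol, 32%; a ring opening of an aziridine to an azomethine ylide, 51 steps: -1.2 kcal/mol, 58%. Within one point of the median of this step's class: there lie eight of ten or more of its steps, and so much a next step of the class has to allow for. With the geometries unchanged, a better level, ωB97M-V/def2-TZVP, gives this step a reaction energy of -52.0 kcal/mol. At ωB97M-V/def2-TZVP the median reaction energy for this step's class would be about -51 kcal/mol in place of -42.9 kcal/mol. At ωB97M-V/def2-TZVP the median reaction energy for the 1,3-dipolar cycloaddition of a nitrile sulfide to a carbonyl group would be about -36 kcal/mol in place of -23.5 kcal/mol. At ωB97M-V/def2-TZVP the median reaction energy for the ring opening of an aziridine to an azomethine ylide would be about +7 kcal/mol in place of -1.2 kcal/mol, so over half of the steps counted for it are uphill, not downhill.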